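The forecaster could see the structures, the bonds that change, the level and the medium, and it could see no number of the calculation. All it had to go on stands in this drawing: `CC[C:8]([CH:6]=[CH2:9])=[CH2:2].C[C:1]([N+](=O)[O-])=[CH2:3]>>CC[C:8]1=[CH:6][CH2:9][CH2:3][C@@:1](C)([N+](=O)[O-])[CH2:2]1`.

As drawn, from left to right, this step is a Diels-Alder reaction.

Partner A is `[CH2:9]=[CH:6][C:8](=[CH2:2])CC`, which bears C2, C6, C8 and C9, and partner B is `[CH2:3]=[C:1](C)[N+](=O)[O-]`, which bears C1 and C3.

What does the drawing settle by itself? Two bonds form, C9-C3 and C2-C1, and they close a six-membered ring made of C1, C2, C8, C6, C9 and C3. In partner A, C6-C8 rises to a double bond, C9-C6 drops to a single bond and C8-C2 drops to a single bond; in partner B, C3-C1 drops to a single bond. C8 carries an ethyl group. C1 carries a nitro group and a methyl group, and C3 is a methylene end. C2 and C9 are methylene ends as well. The drawing leaves open how far these changes have gone at the transition state and how high that point lies.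

From the structures one would expect the ethyl group on C8 to make partner A somewhat more nucleophilic. The forecaster reasoned that the nitro group on C1 would make C3 the electrophilic end of that double bond. The forecaster thought C1 hindered by its groups, and it reasoned that the two new bonds should not form in step. The forecaster expected C9-C3 to be well advanced at the transition state, and it expected C2-C1 to stay long. The forecaster expected the nitro compound and a mildly activated partner A to react readily, with a barrier somewhat raised by the methyl group on C1. The forecaster concluded that long forming bonds and a strongly exothermic step should put the transition state on the early side of the path.

Each of these claims needs its own number, and the distances come first. In the calculation the transition state is endo, with the reacting atoms in a ring of six atoms. How far apart are C9 and C3 at that point? The optimised structure has a C9-C3 distance of 2.09 Å at the transition state. The forecast of 2.08 Å for C9-C3 proved 0.01 Å too short, which counts as a hit. The other new bond needs the same check, and the same structure has a C2-C1 distance of 2.48 Å. The forecast of 2.55 Å for C2-C1 proved 0.07 Å too long, which counts as a hit. What do these distances have to reach? On the product side stand a C9-C3 distance of 1.53 Å at the product end of the path and a C2-C1 distance of 1.53 Å.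

Is a distance enough? A second measure is needed, one that counts bonding directly. By bond order is meant the Wiberg bond order in the IAO basis, by charge the IAO charge, at B3LYP-D3(BJ)/def2-SVP. At the saddle point the two new bonds show C9-C3 with a bond order of 0.44 at the transition state and C2-C1 with a bond order of 0.23. The bonds already drawn must be asked the same question. Within partner A the calculation has C6-C8 with a bond order of 1.30, C9-C6 with a bond order of 1.47 and C8-C2 with a bond order of 1.57, and within partner B it has C3-C1 with a bond order of 1.44. How far have the two new bonds come? C9-C3 has covered 44% of the way to its product bond order, and C2-C1 has covered 23% of the way to its product bond order. At the transition state, C9-C3 is further along than C2-C1. What remains on this question is the pair as a whole and the place of the saddle point on the path. On average the two forming bonds stand at 33% of their change in bond order at the transition state. The blind forecast that the transition state would be early holds: the transition state is early.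

How many stages does the path pass through? The path has a single stage.

Has charge moved between the two molecules by the saddle point? Partner A has given up 0.15 e of charge at the transition state, and partner B has taken up 0.15 e of charge at the transition state. At one end of partner A stand -0.29 e on C9 at the reactant end of the path and -0.24 e on C9 at the transition state. At its other end stand -0.31 e on C2 at the reactant end of the path and -0.26 e on C2 at the transition state.

Energies are the last thing to ask about. Unless the sentence names something else, read every energy as electronic energy at ωB97M-V/def2-TZVP on geometries from B3LYP-D3(BJ)/def2-SVP in the gas phase and every barrier as measured from the separated molecules. Which pairing of frontier orbitals lies closer? Partner A has the HOMO of partner A at -6.4 eV at B3LYP-D3(BJ)/def2-SVP and the LUMO of partner A at -0.8 eV at B3LYP-D3(BJ)/def2-SVP. Partner B has the HOMO of partner B at -8.1 eV at B3LYP-D3(BJ)/def2-SVP and the LUMO of partner B at -2.5 eV at B3LYP-D3(BJ)/def2-SVP. Across the two molecules, the gap from the HOMO of partner A to the LUMO of partner B at B3LYP-D3(BJ)/def2-SVP, 3.9 eV, is smaller than the gap from the HOMO of partner B to the LUMO of partner A at B3LYP-D3(BJ)/def2-SVP, 7.3 eV.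

What does the whole step release? The two ends of the reaction are separated by a -50.9 kcal/mol reaction energy between the separate, relaxed molecules of the two sides, in electronic energy at ωB97M-V/def2-TZVP//B3LYP-D3(BJ)/def2-SVP in the gas phase.

And what does the climb to the saddle point cost? The calculation arrives at a barrier of 16.4 kcal/mol above the separated molecules, in electronic energy at ωB97M-V/def2-TZVP//B3LYP-D3(BJ)/def2-SVP in the gas phase. The blind forecast of 16.5 kcal/mol for the barrier in electronic energy above the separated molecules at ωB97M-V/def2-TZVP//B3LYP-D3(BJ)/def2-SVP in the gas phase proved 0.1 kcal/mol too high, which counts as a hit.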